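Only one bond has to break in `CCC(=O)[C@@H:9]1[CH2:4][C:7](c2ccccc2)=[N:3]1>>CCC(=O)/[CH:9]=[N:3]/[C:7](c1ccccc1)=[CH2:4]`, and that is C4-C9. Around the ring, N3-C9 rises to a double bond, C4-C7 rises to a double bond, and C7-N3 drops to a single bond. The phenyl ring stays on C7, and the ethyl ketone group stays on C9.

The step drawn here, read from left to right, is a four-electron ring opening of a 1-azetine.

How high is the pass between these two structures, and what exactly does "the barrier" mean for it? One saddle point can carry several numbers, according to the kind of energy and the place where the count begins. Barriers are counted from the reactant at its lowest located minimum; unless something else is named they are given in electronic energy, in the gas phase, at ωB97M-V/def2-TZVP//B3LYP-D3(BJ)/def2-SVP. On this footing the calculation finds a barrier in electronic energy above the reactant at its lowest located minimum at ωB97M-V/def2-TZVP//B3LYP-D3(BJ)/def2-SVP in the gas phase that comes to 36.1 kcal/mol.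

What happens once the vibrations enter? Zero-point energy comes in next, and the computed climb is a barrier in electronic energy with zero-point energy above the reactant at its lowest located minimum at ωB97M-V/def2-TZVP//B3LYP-D3(BJ)/def2-SVP in the gas phase that comes to 34.3 kcal/mol. As a shift, going from electronic energy to electronic energy with zero-point energy at B3LYP-D3(BJ)/def2-SVP in the gas phase lowers the barrier, counted from the reactant at its lowest located minimum, by 1.8 kcal/mol.

And with enthalpy? This kind of energy brings a barrier in enthalpy above the reactant at its lowest located minimum at ωB97M-V/def2-TZVP//B3LYP-D3(BJ)/def2-SVP in the gas phase that comes to 34.3 kcal/mol. As a shift, going from electronic energy to enthalpy at B3LYP-D3(BJ)/def2-SVP in the gas phase lowers the barrier, counted from the reactant at its lowest located minimum, by 1.8 kcal/mol.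

What does free energy make of the same pass? The optimised saddle point and reactant yield a barrier in free energy (harmonic, 1 atm) above the reactant at its lowest located minimum at ωB97M-V/def2-TZVP//B3LYP-D3(BJ)/def2-SVP in the gas phase that comes to 34.6 kcal/mol. Seen as a shift, going from electronic energy to free energy (harmonic, 1 atm) at B3LYP-D3(BJ)/def2-SVP in the gas phase lowers the barrier, counted from the reactant at its lowest located minimum, by 1.5 kcal/mol.

How are the soft vibrations handled? The treatment of low modes after Grimme places the entropy of each vibration between that of a harmonic oscillator and that of a free rotor, closer to the rotor the softer the vibration, and it leaves zero-point energy and enthalpy harmonic. With that treatment the pass stands as a barrier in free energy (low modes after Grimme, 1 atm) above the reactant at its lowest located minimum at ωB97M-V/def2-TZVP//B3LYP-D3(BJ)/def2-SVP in the gas phase that comes to 34.4 kcal/mol. Seen as a shift, going from electronic energy to free energy (low modes after Grimme, 1 atm) at B3LYP-D3(BJ)/def2-SVP in the gas phase lowers the barrier, counted from the reactant at its lowest located minimum, by 1.7 kcal/mol.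

What of the standard state? With the molar standard state, the harmonic count comes out as a barrier in free energy (harmonic, 1 M) above the reactant at its lowest located minimum at ωB97M-V/def2-TZVP//B3LYP-D3(BJ)/def2-SVP in the gas phase that comes to 34.6 kcal/mol. The count with soft vibrations treated as above comes out as a barrier in free energy (low modes after Grimme, 1 M) above the reactant at its lowest located minimum at ωB97M-V/def2-TZVP//B3LYP-D3(BJ)/def2-SVP in the gas phase that comes to 34.4 kcal/mol.

From where is the climb counted? The barriers above share the starting point named at the outset. The path also has a minimum at its reactant end, a starting point of its own, and from there the saddle point stands as a barrier in electronic energy above the minimum at the reactant end of the path at ωB97M-V/def2-TZVP//B3LYP-D3(BJ)/def2-SVP in the gas phase that comes to 35.6 kcal/mol.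

Where does the step lead? The step has a 0.7 kcal/mol reaction energy in electronic energy between the minima at the two ends of the path at ωB97M-V/def2-TZVP//B3LYP-D3(BJ)/def2-SVP in the gas phase. The step also shows a -4.2 kcal/mol reaction energy in electronic energy between the minima at the two ends of the path at B3LYP-D3(BJ)/def2-SVP in the gas phase.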